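Student: If I only have the drawn structures of `NC[NH:3][C:7](=O)[CH3:5]>>NC[N:3]=[C:7]=O.[CH4:5]`, what would I guess for the barrier and the transition state, and how does that guess compare with the calculation?

Tutor: Let me start where a forecaster started who saw nothing but the structures. The forecaster pictured a hydrogen passed from the amide nitrogen to the methyl carbon inside a tight ring of four atoms. The forecaster reasoned that such a ring could not let the hydrogen travel in a straight line. It reasoned that the methyl carbon would be a poor place for a proton to go. The forecaster judged the bond from nitrogen to hydrogen to be a strong one, and it thought the bond from methyl to carbonyl carbon an ordinary single bond. In the forecaster's view the aminomethyl group on nitrogen would change nothing about the character of the step. The forecaster argued that nothing in the gas phase would steady a separation of charge. The barrier should therefore be very high, the forecaster concluded.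

On the look of the transition state the forecaster reasoned from the balance of bonds. It thought that good single bonds would be traded for the cumulated double bonds of the isocyanate, so the step should cost energy overall. The forecaster inferred that the transition state would look like the products. It expected the bond from methyl to carbonyl carbon to be stretched a great deal there, and it expected the bond from nitrogen to hydrogen to be pulled well beyond its normal length.

Now read the structures yourself before we go to any number. The reactant is `NC[NH:3][C:7](=O)[CH3:5]`. H3 sits on N3, N3 is joined to C7, and C7 carries the methyl carbon C5. The four atoms H3, N3, C7 and C5 make up the ring at the transition state. N3-H3 breaks and C5-C7 breaks, while C5-H3 forms. That leaves methane, `[CH4:5]`, and the isocyanate, `NC[N:3]=[C:7]=O`.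

The natural thing to ask next is where the hydrogen sits at the saddle point. The optimised reactant has N3-H3 measuring 1.01 Å at the reactant end of the path. At the top of the path the same bond appears as N3-H3 measuring 1.35 Å at the transition state. The forecast of 1.35 Å for N3-H3 is exactly the calculated value and counts as a hit. The other side of the hydrogen's journey is the contact with the methyl carbon, and there the calculation finds C5-H3 measuring 1.36 Å.

Then the carbon skeleton. The path starts with C5-C7 measuring 1.52 Å at the reactant end of the path, and the saddle point shows C5-C7 measuring 1.97 Å at the transition state. About this stretch of the skeleton: the forecast of 2.10 Å for C5-C7 is 0.13 Å longer than the calculated value and counts as a hit.

Lengths tell you where the atoms are; to ask what share of each change has been made we need bond orders. A word on what these mean: bond orders are Wiberg bond orders in the IAO basis and charges are IAO charges, at B3LYP-D3(BJ)/def2-SVP. For the bond being made, C5-H3 stands at 37% of its change in bond order at the transition state. For the two being given up, N3-H3 stands at 60% of its change in bond order, and C5-C7 stands at 57% of its change in bond order. Over all of them, the three forming and breaking bonds have made 51% of their change in bond order on average. As for the position of the saddle point on the path, the blind forecast that the transition state would be late does not hold: the transition state is central.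

What remains is the height of the climb. The convention comes before the number: barriers are counted from the minimum at the reactant end of the path; unless something else is named they are given in electronic energy, in the gas phase, at ωB97M-V/def2-TZVP//B3LYP-D3(BJ)/def2-SVP. For the loss of methane from this amide the computed result is an 86.2 kcal/mol barrier in electronic energy above the minimum at the reactant end of the path at ωB97M-V/def2-TZVP//B3LYP-D3(BJ)/def2-SVP in the gas phase. Set against that value, the blind forecast of 78.0 kcal/mol for the barrier in electronic energy above the minimum at the reactant end of the path at ωB97M-V/def2-TZVP//B3LYP-D3(BJ)/def2-SVP in the gas phase lies 8.2 kcal/mol under the calculated value.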